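`[CH:8]#[N+:2][NH-:5].Fc1c(F)c(F)c([C:3]#[CH:9])c(F)c1F>>Fc1c(F)c(F)c(-[c:3]2[nH:5][n:2][cH:8][cH:9]2)c(F)c1F`

`[CH:8]#[N+:2][NH-:5].CC(=O)c1ccc([C:3]#[CH:9])cc1>>CC(=O)c1ccc(-[c:3]2[nH:5][n:2][cH:8][cH:9]2)cc1`

Each of the two reactions drawn here, read from left to right, is a 1,3-dipolar cycloaddition of a nitrile imine to an alkyne.

One change separates the two drawings: the group on C3. The pentafluorophenyl member has a benzene ring there with fluorine on all five remaining ring carbons. The 4-acetylphenyl member has a benzene ring with an acetyl group para to the carbon bonded to C3, and hydrogens on the other four ring carbons. In both, the aryl group is bonded directly to C3, one of the atoms that takes on a new bond; the acetyl group stands further off, across the benzene ring.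

The rest is identical. The nitrile imine is a three-atom chain, C8, N2, N5: C8 carries a hydrogen and a triple bond to N2, N2 has the formal plus charge, and N5 has a hydrogen and the formal minus charge. The alkyne is terminal: C9 carries a hydrogen, C3 carries the aryl group, and C9-C3 is drawn triple.

Two bonds form, C8-C9 and N5-C3, and no bond breaks as drawn. C8-N2 and C9-C3 are each drawn double in the products. Each product is a pyrazole, a ring of five atoms: N5 bonded to N2, N2 to C8, C8 to C9, C9 to C3, and C3 to N5. N5 keeps its hydrogen, and the aryl group stays on C3.

Which barrier is the lower is said only for gaps over 1.0 kcal/mol; the two barriers have the same kind of zero: the separated molecules; the geometries come from B3LYP-D3(BJ)/def2-SVP for both levels; the barriers are given in electronic energy, in the gas phase.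

At B3LYP-D3(BJ)/def2-SVP, the pentafluorophenyl member has a barrier of 3.7 kcal/mol and the 4-acetylphenyl member one of 4.9 kcal/mol: the pentafluorophenyl member has the lower barrier, by 1.2 kcal/mol.

At B3LYP-D3(BJ)/def2-TZVP one finds a barrier of 6.3 kcal/mol for the pentafluorophenyl member and of 7.0 kcal/mol for the 4-acetylphenyl member; with 0.7 kcal/mol between the two, the barriers are too close to call.

From B3LYP-D3(BJ)/def2-SVP to B3LYP-D3(BJ)/def2-TZVP the pentafluorophenyl member's barrier moves by +2.6 kcal/mol and the 4-acetylphenyl member's by +2.1 kcal/mol; the gap between the two, counted as the 4-acetylphenyl member's barrier less the pentafluorophenyl member's, changes from +1.2 kcal/mol to +0.7 kcal/mol, by 0.5 kcal/mol.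

Across 59 counted pairs of 82 reactions in this class, by size, the median move is 2.3 kcal/mol for a barrier and 0.3 kcal/mol for a gap, and eight gaps of ten move by 0.6 kcal/mol or less; counted over the 28 pairs whose gap is called at B3LYP-D3(BJ)/def2-SVP: the same order at B3LYP-D3(BJ)/def2-TZVP in 22, the other order in none, too close to call in 6; this pair is among those counted.

Should a further pair of this class come up, the gap at B3LYP-D3(BJ)/def2-SVP stands for the gap at B3LYP-D3(BJ)/def2-TZVP, give or take 0.6 kcal/mol in eight cases of ten; against a gap's 0.3 kcal/mol, a barrier's own median move is 2.3 kcal/mol: twice as much or more; how true either level is lies outside these numbers.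

Worked on this pair: a move of 0.5 kcal/mol, within the allowance of 0.6 kcal/mol; the pentafluorophenyl member has the lower barrier at B3LYP-D3(BJ)/def2-SVP; at B3LYP-D3(BJ)/def2-TZVP the two are too close to call.

How often such an estimate holds was counted on some computed cases of the class; for further cases it may hold less often.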